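The diene `[CH2:3]=[CH:8]/[CH:2]=[CH:7]/C1CC1` carries a cyclopropyl group on its terminal carbon C7, and its other terminus, C3, is a bare methylene end. Between these two termini stand C2 and C8. The partner `[CH2:9]=[C:4](Br)C=O` holds both a bromine and an aldehyde group on C4, and its second alkene carbon, C9, is a methylene end. In every path two bonds form and the reacting atoms make a ring of six atoms at the transition state. C8-C2 rises to a double bond, while C3-C8, C2-C7 and C4-C9 each drop to a single bond.

The fork lies in which ends meet. In the meta pairing C3-C4 and C7-C9 form, as in `C1CC1/[CH:7]=[CH:2]/[CH:8]=[CH2:3].O=C[C:4](Br)=[CH2:9]>>O=C[C@:4]1(Br)[CH2:3][CH:8]=[CH:2][C@@H:7](C2CC2)[CH2:9]1`. In the ortho pairing C3-C9 and C7-C4 form, as in `C1CC1/[CH:7]=[CH:2]/[CH:8]=[CH2:3].O=C[C:4](Br)=[CH2:9]>>O=C[C@:4]1(Br)[C@@H:7](C2CC2)[CH:2]=[CH:8][CH2:3][CH2:9]1`. Each pairing comes in an exo and an endo form, and in all four transition states the aldehyde's carbonyl group is s-cis to the reacting double bond C4-C9. The exo meta path leads to `O=C[C@]1(Br)CC=C[C@@H](C2CC2)C1`, the exo ortho path to `O=C[C@@]1(Br)CCC=C[C@@H]1C1CC1`, the endo ortho path to `O=C[C@@]1(Br)CCC=C[C@H]1C1CC1` and the endo meta path to `O=C[C@@]1(Br)CC=C[C@@H](C2CC2)C1`.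

The forecaster reasoned that the cyclopropyl group would act as a mild donor and push density toward C3. It argued that the aldehyde group and the bromine would withdraw from C4 and leave C9 as the best acceptor site. The forecaster expected that matching the best donor atom with the best acceptor atom would join C3 to C9 and C7 to C4. Both ortho paths should then lie below both meta paths. The forecaster reasoned that an aldehyde group folded beneath the diene would push its oxygen against the hydrogens at C2 and C8. Each exo path should therefore lie below its endo partner. The forecaster expected that the barriers would rise from the exo ortho path through the endo ortho path and the exo meta path to the endo meta path.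

Energies are given in electronic energy at ωB97M-V/def2-TZVP//B3LYP-D3(BJ)/def2-SVP in the gas phase, unless something else is named, and a barrier is counted from the separated molecules. For the four paths, the blind forecast that the barriers would rise in the order the exo ortho path, the endo ortho path, the exo meta path and the endo meta path holds as far as the calculation tells them apart: in rising order of the barrier in electronic energy above the separated molecules at ωB97M-V/def2-TZVP//B3LYP-D3(BJ)/def2-SVP in the gas phase: the endo ortho path, 13.3 kcal/mol, and the exo ortho path, 14.3 kcal/mol, about the same; the endo meta path, 15.5 kcal/mol, and the exo meta path, 16.5 kcal/mol, about the same.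

Within the ortho pairing, the barrier in electronic energy above the separated molecules at ωB97M-V/def2-TZVP//B3LYP-D3(BJ)/def2-SVP in the gas phase of the exo ortho path and that of the endo ortho path lie 0.9 kcal/mol apart, which counts as about the same. The endo ortho path and the exo ortho path lie too close to name a winner. Across the two pairings, the barrier in electronic energy above the separated molecules at ωB97M-V/def2-TZVP//B3LYP-D3(BJ)/def2-SVP in the gas phase of the endo meta path lies 2.2 kcal/mol above that of the endo ortho path. The barrier in electronic energy above the separated molecules at ωB97M-V/def2-TZVP//B3LYP-D3(BJ)/def2-SVP in the gas phase of the exo meta path lies 3.2 kcal/mol above that of the endo ortho path.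

The next question concerns the two forming bonds at each transition state. By bond order is meant the Wiberg bond order in the IAO basis, at B3LYP-D3(BJ)/def2-SVP. In the exo form of the meta pairing, C3-C4 has made 25% of its change in bond order at the transition state of the exo meta path, and C7-C9 has made 47% of its change in bond order. At the transition state of the exo meta path, C7-C9 is further along than C3-C4, and the two forming bonds have made 36% of their change in bond order on average at the transition state of the exo meta path. The ortho pairing has its own two bonds: C3-C9 has made 49% of its change in bond order at the transition state of the exo ortho path, and C7-C4 has made 13% of its change in bond order. At the transition state of the exo ortho path, C7-C4 is less advanced than C3-C9, and the two forming bonds have made 31% of their change in bond order on average at the transition state of the exo ortho path. On the endo side of that pairing, C3-C9 has made 49% of its change in bond order at the transition state of the endo ortho path, and C7-C4 has made 13% of its change in bond order. At the transition state of the endo ortho path, C3-C9 is further along than C7-C4, and the two forming bonds have made 31% of their change in bond order on average at the transition state of the endo ortho path. In the endo form of the meta pairing, C3-C4 has made 24% of its change in bond order at the transition state of the endo meta path, and C7-C9 has made 47% of its change in bond order. C7-C9 is further along than C3-C4 at the transition state of the endo meta path, and the two forming bonds have made 35% of their change in bond order on average at the transition state of the endo meta path.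

For the balance between the two forming bonds, in rising order of the synchronicity at the transition state: the exo ortho path, 0.41, and the endo ortho path, 0.42, about the same; the endo meta path, 0.67, and the exo meta path, 0.70, about the same. As for the place of the saddle points along the path, the transition state is early in all four paths.

Past the transition states lie the four products, and the calculation gives a reaction energy of -47.2 kcal/mol in electronic energy between the separate, relaxed molecules of the two sides at ωB97M-V/def2-TZVP//B3LYP-D3(BJ)/def2-SVP in the gas phase on the exo meta path. Next comes a reaction energy of -46.3 kcal/mol in electronic energy between the separate, relaxed molecules of the two sides at ωB97M-V/def2-TZVP//B3LYP-D3(BJ)/def2-SVP in the gas phase on the exo ortho path. Then comes a reaction energy of -46.8 kcal/mol in electronic energy between the separate, relaxed molecules of the two sides at ωB97M-V/def2-TZVP//B3LYP-D3(BJ)/def2-SVP in the gas phase on the endo ortho path. The fourth product comes with a reaction energy of -47.4 kcal/mol in electronic energy between the separate, relaxed molecules of the two sides at ωB97M-V/def2-TZVP//B3LYP-D3(BJ)/def2-SVP in the gas phase on the endo meta path.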